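`C[C:4](=[CH:7][CH-:3][N+:9](c1ccc([N+](=O)[O-])cc1)=[CH2:8])[CH3:5]>>C[C:4](/[CH:7]=[CH:3]\[N:9](c1ccc([N+](=O)[O-])cc1)[CH3:8])=[CH2:5]`

`C[C:4](=[CH:7][CH-:3][N+:9](C(F)F)=[CH2:8])[CH3:5]>>C[C:4](/[CH:7]=[CH:3]\[N:9](C(F)F)[CH3:8])=[CH2:5]`

Each of the two reactions drawn here, read from left to right, is a [1,6] shift of hydrogen from a methyl group, cis to the dipole on the far carbon of the vinyl group, to the methylene end of a vinyl azomethine ylide, giving an N-methyl-1-aminodiene.

Same in both: the whole reacting skeleton. C8 is a methylene carbon, double-bonded to N9, and N9 carries a formal plus charge. N9 is also bonded to C3, which carries a formal minus charge and one hydrogen. C3 is bonded to C7, and C7 is double-bonded to C4. C4 bears two methyl groups, and one of them is C5, the carbon holding H5.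

H5 is the atom that moves: the H5-C5 bond breaks and the H5-C8 bond forms. Along the chain, C5-C4 rises to a double bond, C4-C7 drops to a single bond, C7-C3 rises to a double bond and N9-C8 drops to a single bond. The formal charges on N9 and C3 are gone in the drawn products.

The one change is the group on N9. In the 4-nitrophenyl member it is a benzene ring, attached through one ring carbon, with a nitro group on the ring carbon opposite. In the difluoromethyl member it is one carbon bearing two fluorines and a hydrogen. In both members the group sits on N9, next to C8, the carbon that receives H5, and next to C3.

Each product is a diene, with double bonds at C5-C4 and C7-C3. C3 is bonded to N9, and N9 now carries C8 as a methyl group beside the varied group.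

Either member's barrier starts from the reactant at its lowest located minimum; no structure is optimised anew for either level: the geometries are those of B3LYP-D3(BJ)/def2-SVP; the barriers are given in electronic energy, in the gas phase; which barrier is the lower is said only for gaps over 1.0 kcal/mol. For the 4-nitrophenyl member the barrier at B3LYP/def2-SVP is 4.9 kcal/mol, for the difluoromethyl member it is 6.1 kcal/mol, a gap of 1.2 kcal/mol with the 4-nitrophenyl member as the lower. The 4-nitrophenyl member's barrier stands at 3.6 kcal/mol and the difluoromethyl member's at 4.0 kcal/mol at B3LYP-D3(BJ)/def2-SVP; with 0.4 kcal/mol between the two, the barriers are too close to call. Going from B3LYP/def2-SVP to B3LYP-D3(BJ)/def2-SVP, the barrier of the 4-nitrophenyl member moves by -1.3 kcal/mol, that of the difluoromethyl member by -2.1 kcal/mol; with its sign, as the difluoromethyl member's barrier less the 4-nitrophenyl member's, the gap reads +1.2 kcal/mol and then +0.4 kcal/mol: a move of 0.8 kcal/mol. With 58 pairs of 63 reactions of this class counted, the same change of level moves a barrier by 1.3 kcal/mol in the median and a pair's gap by 0.3 kcal/mol, sizes without sign; eight of ten gaps move by 1.0 kcal/mol or less; taken over the 35 pairs whose gap is called at B3LYP/def2-SVP: the same order at B3LYP-D3(BJ)/def2-SVP in 30, the other order in none, too close to call in 5; this pair is one of those counted. As for a further pair of this class, take the gap at B3LYP/def2-SVP as the estimate of the gap at B3LYP-D3(BJ)/def2-SVP, usually to within 1.0 kcal/mol; a single barrier is another matter: its median move, 1.3 kcal/mol, is at least twice the gap's, 0.3 kcal/mol; none of these numbers says how accurate either level is. The gap of this pair moves by 0.8 kcal/mol, which lies within the 1.0 kcal/mol that covers eight cases of ten; the pair's order, called at B3LYP/def2-SVP, comes too close to call at B3LYP-D3(BJ)/def2-SVP.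

How often such an estimate holds was counted on some computed cases of the class; for further cases it may hold less often.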